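Which bonds have to be made and broken in `C[C@@H:4]1C[O:3][C:8](=O)[NH:1]1>>C[C@@H:4]1C[O:3]1.O=[C:8]=[NH:1]`? This step is classed by the bonds that change in it: a carbon-oxygen bond forms, a carbon-nitrogen bond breaks, a carbon-oxygen bond breaks and a carbon-nitrogen single bond becomes a double bond; the other members are steps that start from one molecule, taken from two public data sets and computed anew, that share this pattern. The class takes in which changing bonds share an atom and leaves out all else in a structure; in size the members go up to 10 non-hydrogen atoms.

Which labelled bonds are these? C4-O3 forms, C4-N1 breaks, C8-O3 breaks, and N1-C8 rises to a double bond.

What is the starting molecule? It is an oxazolidinone, a cyclic carbamate with a ring of five atoms: C4, a methylene group, O3, C8 and N1, with the C4-N1 bond closing the ring.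

What sits at the reacting atoms? C4 is a stereocentre and bears a methyl group, a hydrogen, the ring methylene group and N1. O3 links the methylene group to C8. C8 is the carbonyl carbon, with its doubly bonded oxygen outside the ring, and it is bonded to O3 and N1. N1 bears one hydrogen.

What is new in the products? There are two molecules. One is methyloxirane, with a new ring of three atoms: C4 now bears O3, and O3 stands between C4 and the methylene group. The other is isocyanic acid, in which C8 bears only N1 and its oxygen, each through a double bond, and N1 bears its hydrogen.

Which ring belongs to the saddle point? There, O3, C4, N1 and C8 form a ring of four atoms.

The two barriers told here count from the minimum at the reactant end of the path; in this class one molecule passes through the saddle point; all at B3LYP-D3(BJ)/def2-SVP, geometries and harmonic frequencies too, as an ideal gas at 298.15 K and 1 atm. To reach a free energy of activation the electronic barrier is corrected for zero-point energy, for thermal enthalpy and, through minus the temperature times its change, for entropy. -5.1 kcal/mol: that is the correction of this step, whose barrier is 94.6 kcal/mol in electronic energy and 89.5 kcal/mol in free energy. Taken alone the entropy term amounts to -1.3 kcal/mol; with one molecule, translation is kept and rotation nearly so, and what changes is vibration. 134 steps of the class are counted: their median correction is -2.9 kcal/mol, and four of five run from -4.4 kcal/mol to -1.5 kcal/mol; this step's correction lies under that range. For a further step of the class: its electronic barrier less 2.9 kcal/mol, margin 1.5 kcal/mol: enough in at least four of five counted steps. What the median correction gives here, 91.7 kcal/mol, misses the computed 89.5 kcal/mol by 2.2 kcal/mol: outside the margin.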